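The forecaster's first thought, which we sketch on the board, concerned the ring. The forecaster reasoned that the moving hydrogen and the breaking carbon-carbon bond would be separated by only one atom, so that the transition state would be a four-membered ring. It reasoned that such a ring would force the hydrogen to be handed over in a sharply bent arrangement. The forecaster thought the nitrogen lone pair would be poorly aligned with the developing cumulene, and it expected a cost well above that of cyclic hydrogen transfers through wider rings. On the other side of the ledger, the forecaster argued that the two methyl groups on the receiving carbon should help it take up a proton-like hydrogen and, mistakenly, that they should help it carry the negative charge that would build there (methyl groups in fact tend to destabilise a carbanion). It judged that the products would be at best weakly favourable, so it expected a central transition state. From that the forecaster inferred that the carbon-carbon bond would be stretched and that the nitrogen-hydrogen bond would be elongated but not entirely broken.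

Now let us draw the thing ourselves. The reactant is `[H]/N=[C:8](/[NH:7]C)[CH:1](C)C`. C8 carries three neighbours: the imine nitrogen, the methylamino nitrogen N7 and the isopropyl carbon C1. H7 sits on N7. The products are propane, `C[CH2:1]C`, and the carbodiimide `C[N:7]=[C:8]=N`. Setting the two pictures side by side, N7-H7 breaks, C1-C8 breaks and C1-H7 forms. In the drawing N7-C8 rises to a double bond. The reacting atoms N7, H7, C1 and C8 make a ring of four atoms at the saddle point.

We ask what that ring looks like. The calculation gives, at the saddle point, C1-H7 at 1.37 Å and N7-H7 at 1.33 Å and C1-C8 at 2.05 Å at the transition state. To go beyond lengths we need a convention: by bond order is meant the Wiberg bond order in the IAO basis, by charge the IAO charge, at B3LYP-D3(BJ)/def2-SVP on the data set's geometries. With that in hand, the calculation gives a C1-H7 bond order of 0.34 at the transition state, and for the two bonds that break, the bond order of N7-H7 at the transition state, 0.36, and that of C1-C8, 0.40, are about the same. The bond that stays in the ring shows an N7-C8 bond order of 1.49 at the transition state. On how far each has come: N7-H7 has made 60% of its change in bond order, and C1-C8 has made 59% of its change in bond order. For the new bond, C1-H7 has made 35% of its change in bond order. As an average, the three forming and breaking bonds have made 51% of their change in bond order on average.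

We look at the charges around the ring next. The calculation puts H7 with a charge of 0.30 e and C1 with a charge of -0.27 e. Its two other corners are N7 with a charge of -0.41 e and C8 with a charge of 0.33 e.

Now we come to the heights, and here we write the convention on the board once: barriers are counted from the reactant as the data set optimised it on its own; unless something else is named they are given in electronic energy, in the gas phase, at B3LYP-D3/TZVP. The RGD1 data set gives the energies, at B3LYP-D3/TZVP; ours, on the set's geometries, are the bond orders and charges, at B3LYP-D3(BJ)/def2-SVP; the set assigned the saddle point to this reaction with a trained classifier, and it reports no path followed from it at a DFT level. For the forward step the calculation gives a barrier in electronic energy at B3LYP-D3/TZVP in the gas phase (above the reactant as the data set optimised it on its own) that comes to 91.4 kcal/mol. For the balance of the two sides it gives a reaction energy of 18.1 kcal/mol in electronic energy at B3LYP-D3/TZVP in the gas phase (between the molecules of the two sides, each as the data set optimised it on its own). For the way back it gives a reverse barrier of 73.4 kcal/mol in electronic energy at B3LYP-D3/TZVP in the gas phase (above the separate products, each as the data set optimised it on its own).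

That leaves the comparison, item by item. On the barrier: the blind forecast of 65.0 kcal/mol for the barrier in electronic energy at B3LYP-D3/TZVP in the gas phase (above the reactant as the data set optimised it on its own) lies 26.4 kcal/mol under the calculated value. On the bond to hydrogen that breaks: the blind forecast of 1.35 Å for N7-H7 at the transition state is 0.02 Å longer than the calculated value and counts as a hit. On the carbon-carbon bond: the forecast of 2.15 Å for C1-C8 is 0.10 Å longer than the calculated value and counts as a hit. On the character of the saddle point: the blind forecast that the transition state would be central holds: this is a central transition state.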